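`Fc1ccccc1[C:4]#[N+:8][S-:9].c1coc([CH:5]=[CH2:1])n1`

How much does the barrier of this ring closure change when the group on C4 is swapped?

The position that varies is C4, and four groups are tried there: 2-fluorophenyl, 4-chlorophenyl, (methoxycarbonyl)methyl and propyl. Let us go slowly, with a pencil in hand, and begin with what all four members share. Every member starts from a chain of three atoms, C4, N8 and S9, drawn with a triple bond between C4 and N8, a positive charge on N8 and a negative charge on S9. One example is `Fc1ccccc1[C:4]#[N+:8][S-:9]`. The partner is the same molecule throughout: `c1coc([CH:5]=[CH2:1])n1`. That partner carries a five-membered ring holding one oxygen and one nitrogen. The ring hangs on C5, and C1 is the methylene end of the double bond.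

Now write out the whole change for one member: `Fc1ccccc1[C:4]#[N+:8][S-:9].c1coc([CH:5]=[CH2:1])n1>>Fc1ccccc1[C:4]1=[N:8][S:9][C@@H:5](c2ncco2)[CH2:1]1`. Two bonds form, C4-C1 and S9-C5. C4-N8 is drawn triple on the left and double on the right, and C1-C5 drops to a single bond. Look closely at who meets whom: C4 bonds to the methylene end, and S9 bonds to the carbon that bears the ring. The product `Fc1ccccc1[C:4]1=[N:8][S:9][C@@H:5](c2ncco2)[CH2:1]1` holds a new five-membered ring. Walk around it and you pass C4, N8, S9, C5 and C1, and then you are back at C4. The drawn charges on N8 and S9 are gone in the product. None of the atoms of the ring on C5 appears among the bonds that change, and the same goes for the group on C4.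

What differs, then? The difference sits directly on C4, the atom that takes up the new bond to C1. In `Fc1ccccc1[C:4]#[N+:8][S-:9]` and `[S-:9][N+:8]#[C:4]c1ccc(Cl)cc1` a phenyl ring is joined to C4 through one of its ring carbons. In the 2-fluorophenyl member the fluorine stands on the ring carbon next to that point of attachment, and in the 4-chlorophenyl member the chlorine stands on the ring carbon opposite it. In `COC(=O)C[C:4]#[N+:8][S-:9]` and `CCC[C:4]#[N+:8][S-:9]` a methylene carbon is joined to C4. In the (methoxycarbonyl)methyl member that methylene carbon carries the ester group, and in the propyl member it begins a chain of three carbons. That gives us two pairs, one with a phenyl ring on C4 and one with a methylene carbon on C4.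

Two questions are now open. How high is the barrier in each member, and do the pairs stand apart? And which other quantity changes from member to member alongside it?

Start with the barriers. Unless something else is named, an energy here is an electronic energy at ωB97M-V/def2-TZVP on geometries from B3LYP-D3(BJ)/def2-SVP in the gas phase, and a barrier is counted from the separated molecules. Inside the pair with a phenyl ring, the barrier in electronic energy above the separated molecules at ωB97M-V/def2-TZVP//B3LYP-D3(BJ)/def2-SVP in the gas phase for the 2-fluorophenyl member, 7.1 kcal/mol, and that for the 4-chlorophenyl member, 6.8 kcal/mol, are about the same. Crossing over to the other pair, the barrier in electronic energy above the separated molecules at ωB97M-V/def2-TZVP//B3LYP-D3(BJ)/def2-SVP in the gas phase for the 4-chlorophenyl member, 6.8 kcal/mol, is higher than that for the (methoxycarbonyl)methyl member, 5.4 kcal/mol. Within the pair with a methylene carbon, the barrier in electronic energy above the separated molecules at ωB97M-V/def2-TZVP//B3LYP-D3(BJ)/def2-SVP in the gas phase for the (methoxycarbonyl)methyl member, 5.4 kcal/mol, and that for the propyl member, 6.2 kcal/mol, are about the same. The four members span a range of 1.7 kcal/mol between the lowest and the highest value of the barrier in electronic energy above the separated molecules at ωB97M-V/def2-TZVP//B3LYP-D3(BJ)/def2-SVP in the gas phase in the series. Beside that figure stands a second one, a range of 3.9 kcal/mol between the lowest and the highest value of the barrier in electronic energy above the separated molecules at B3LYP-D3(BJ)/def2-SVP in the gas phase in the series. That second set holds a barrier for the (methoxycarbonyl)methyl member of -1.5 kcal/mol in electronic energy above the separated molecules at B3LYP-D3(BJ)/def2-SVP in the gas phase. It also holds a barrier for the propyl member of -0.2 kcal/mol in electronic energy above the separated molecules at B3LYP-D3(BJ)/def2-SVP in the gas phase.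

Now take the other quantities one at a time, beginning with the two ends of the reaction. What does the ring closure come to in energy from start to finish? In rising order of the reaction energy in electronic energy between the separate, relaxed molecules of the two sides at ωB97M-V/def2-TZVP//B3LYP-D3(BJ)/def2-SVP in the gas phase: the (methoxycarbonyl)methyl member, -53.6 kcal/mol; the 2-fluorophenyl member, -51.1 kcal/mol, and the 4-chlorophenyl member, -51.1 kcal/mol, about the same; the propyl member, -48.5 kcal/mol.

Next we move to the transition state itself. The charges are IAO charges and the bond orders are of Wiberg's kind, in the IAO basis, at B3LYP-D3(BJ)/def2-SVP. Where along the path does the saddle point stand? The transition state is early in all four members. How far has each new bond come in each member? In the pair with a phenyl ring, C4-C1 has made 30% of its change in bond order at the transition state of the 2-fluorophenyl member, and S9-C5 has made 21% of its change in bond order. Beside it, C4-C1 has made 29% of its change in bond order at the transition state of the 4-chlorophenyl member, and S9-C5 has made 20% of its change in bond order. Turning to the pair with a methylene carbon, C4-C1 has made 30% of its change in bond order at the transition state of the (methoxycarbonyl)methyl member, and S9-C5 has made 20% of its change in bond order. Then, C4-C1 has made 31% of its change in bond order at the transition state of the propyl member, and S9-C5 has made 21% of its change in bond order.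

What about the distance across the forming carbon-carbon bond? The optimised structures have C4-C1 at 2.21 Å at the transition state of the 2-fluorophenyl member and C4-C1 at 2.23 Å at the transition state of the 4-chlorophenyl member. For the other pair they have C4-C1 at 2.19 Å at the transition state of the (methoxycarbonyl)methyl member and C4-C1 at 2.18 Å at the transition state of the propyl member.

Last come the charges, where the members themselves are the contrast. S9 carries the drawn negative charge in every reactant, and it is the atom that meets C5. In rising order of the charge on S9 at the transition state: the propyl member, 0.00 e, and the (methoxycarbonyl)methyl member, 0.01 e, about the same; the 4-chlorophenyl member, 0.04 e, and the 2-fluorophenyl member, 0.05 e, about the same. And what of C4, the atom that bears the varied group? The computed saddle points have C4 with a charge of 0.11 e at the transition state of the 2-fluorophenyl member and C4 with a charge of 0.11 e at the transition state of the 4-chlorophenyl member. Then come C4 with a charge of 0.12 e at the transition state of the (methoxycarbonyl)methyl member and C4 with a charge of 0.13 e at the transition state of the propyl member.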